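`Clc1cccc([C:8]2=[CH:3][CH2:2][CH2:9]2)c1`

The bonds at stake are C2-C9, C2-C3, C8-C9 and C3-C8, four connections among the same four carbons, and they stand in this reaction: `Clc1cccc([C:8]2=[CH:3][CH2:2][CH2:9]2)c1>>Clc1cccc([C:8]([CH:3]=[CH2:2])=[CH2:9])c1`.

The step drawn here, read from left to right, is an electrocyclic ring opening of a cyclobutene.

What is the starting molecule? In the reactant, C8, C3, C2 and C9 make up a four-membered ring, with C9 bonded back to C8. The ring has one double bond, between C8 and C3. C2 and C9 are its two saturated carbons. They are bonded to each other, and each carries two hydrogens.

What does the product look like? The same four carbons now form an open chain, running C9, C8, C3, C2. C8-C9 and C2-C3 are double bonds, and C3-C8 is the single bond between them. C2 and C9 are the two methylene ends of this chain, and they share no bond.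

Which connections change, then? The only connection lost is C2-C9, which breaks. No pair of atoms becomes newly bonded, so every other change on this list is one of bond order. C2-C3 rises to a double bond. C8-C9 rises to a double bond. C3-C8 drops to a single bond. The drawn count of carbon-carbon double bonds among the four reacting atoms goes from one in the reactant to two in the product.

Do any hydrogens move? As drawn, none do. C2 and C9 each have two hydrogens on both sides of the arrow, C3 has one on both sides, and C8 has none.

What do the reacting atoms bear beyond hydrogen? Only C8 carries a substituent, a benzene ring joined to it through one ring carbon. That ring has a chlorine in the meta position to the point of attachment, and both ring and chlorine are drawn alike on the two sides. C8 is bonded directly to C3 and to C9, so the benzene ring stands next to both of these atoms. C2, C3 and C9 carry no group of their own.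

How far a bond has come means the share that it has made of its change in Wiberg bond order between the path's two ends; energies are electronic, at B3LYP-D3(BJ)/def2-SVP, in the gas phase, counted from the minimum at the reactant end of the path. 35.5 kcal/mol is the barrier, -4.3 kcal/mol the reaction energy. The saddle point has C2-C9 at 2.15 Å (bond order 0.61). At the saddle point the breaking bond has come 42% of its way; its class, 210 steps computed alike, has a median of 45%, with eight of ten from 41% to 49%: this step lies at the lower edge of that span. Halved at the median of their reaction energies, -9.5 kcal/mol, these steps show a median of 46% at the saddle points of the more downhill half and of 43% in the other half: in this class the two halves do not part clearly; this step is of the less downhill half. Beside two other classes computed alike, from the most downhill on, each with its median reaction energy and the median of how far the bonds have come at its saddle points: a 1,3-dipolar cycloaddition of an azomethine ylide to an alkyne, 123 steps: -67.2 kcal/mol, 21%; a transfer of two hydrogens from an amine borane to a carbonyl group, 97 steps: -15.3 kcal/mol, 38%; this step's class, 210 steps: -9.5 kcal/mol, 45%.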